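How high is the climb in this one step? The drawn structures are `O=C[C@@H:5]1[CH:3]=[CH:8][O:6]1>>O=C/[CH:5]=[CH:3]/[CH:8]=[O:6]`.

As drawn, from left to right, this step is a four-electron ring opening of a 2H-oxete.

Start with the reactant. It holds a four-membered ring of three carbons and one oxygen, with one double bond in the ring and an aldehyde group outside it. That aldehyde group stands on C5, which is also bonded to the ring oxygen O6. The product is an open chain with a carbonyl group at each end. So O6-C5 breaks, and the ring is lost. O6-C8 rises to a double bond, C3-C5 rises to a double bond, and C8-C3 drops to a single bond.

What length does the breaking bond reach on the way? The optimised structures have O6-C5 measuring 1.47 Å at the reactant end of the path and O6-C5 measuring 1.95 Å at the transition state.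

Length gives one view of that bond, and electron sharing gives another. Charges are IAO charges and bond orders are Wiberg bond orders in the IAO basis, at B3LYP-D3(BJ)/def2-SVP. How far has each of the four bonds moved? The breaking bond shows an O6-C5 bond order of 0.56 at the transition state, and O6-C5 stands at 42% of its change in bond order. The three bonds that shift order come in with an O6-C8 bond order of 1.37, a C3-C5 bond order of 1.25 and a C8-C3 bond order of 1.52.

Where does this structure lie between reactant and product? This is a central transition state. And does the path pass through any stop on the way? Along the path the bonds change in one stage.

Does the breaking bond pull charge apart between its two atoms? On the oxygen side the calculation has O6 with a charge of -0.36 e at the reactant end of the path and O6 with a charge of -0.39 e at the transition state. On the carbon side it has C5 with a charge of 0.06 e at the reactant end of the path and C5 with a charge of 0.03 e at the transition state.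

That leaves the climb itself and the place where the step ends. Energies are given in enthalpy at PBE0-D3(BJ)/def2-SVP//B3LYP-D3(BJ)/def2-SVP in the gas phase, unless something else is named, and a barrier is counted from the minimum at the reactant end of the path. This step has a barrier of 29.5 kcal/mol in enthalpy above the minimum at the reactant end of the path at PBE0-D3(BJ)/def2-SVP//B3LYP-D3(BJ)/def2-SVP in the gas phase. It closes with a -24.2 kcal/mol reaction energy in enthalpy between the minima at the two ends of the path at PBE0-D3(BJ)/def2-SVP//B3LYP-D3(BJ)/def2-SVP in the gas phase.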